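Let us start where the forecaster started, with nothing on the board but the structures: `FC(F)(F)/[CH:1]=[CH:9]/CCC/[CH:3]=[CH:5]/[C:8](Cl)=[CH2:2]>>FC(F)(F)[C@H:1]1[CH2:2][C:8](Cl)=[CH:5][C@H:3]2CCC[C@@H:9]21`. The step drawn here, read from left to right, is an intramolecular Diels-Alder reaction.

We read the chain from the left. The trifluoromethyl group stands on C1, and C1 is double-bonded to C9. Three methylene groups lead from C9 to C3, and C3 is double-bonded to C5. C5 joins C8, the carbon that bears the chlorine, and C8 is double-bonded to the methylene end C2. Two bonds form, C2-C1 and C3-C9. C8-C5 rises to a double bond, and C2-C8, C5-C3 and C1-C9 each drop to a single bond. The product as drawn has a six-membered ring fused to a five-membered ring.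

Now we follow the forecaster's thinking. The forecaster reasoned that the trifluoromethyl group would drain electron density from the alkene and make C1 its electrophilic end, but the choice of C1 was probably mistaken, as such a group normally makes the far carbon, C9, the electrophilic one. It reasoned that the chlorine on C8 would donate mainly to C2. On the forecaster's premises, C2-C1 should then join the best donor to the best acceptor and should be the shorter forming bond at the saddle point. C3-C9 should stay the longer one, even with the tether holding the partners close. The forecaster expected neither bond to be near its final length and pictured the diene only partly flattened, so the saddle point should lie around the middle of the path. For the height of the climb, the forecaster judged that the trifluoromethyl group and the short tether should help. It thought that the cost of forcing a trans fusion onto a five-membered ring should work the other way, and that the chlorine should weaken the diene a little.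

We turn to the calculation, whose saddle point carries a single imaginary frequency of 439i cm-1. At the trifluoromethyl end, the optimised structure has C2-C1 at 2.29 Å at the transition state. The forecast of 2.15 Å for C2-C1 turned out 0.14 Å too short, which counts as a hit. Across the tether end, the same structure has C3-C9 at 2.21 Å. The forecast of 2.35 Å for C3-C9 turned out 0.14 Å too long, which counts as a hit. But the guess that C2-C1 would be the shorter forming bond does not hold: it is the longer of the two. For scale, the path closes with C2-C1 at 1.54 Å at the product end of the path and C3-C9 at 1.53 Å.

A second gauge helps here: bond orders are Wiberg bond orders in the IAO basis and charges are IAO charges, at B3LYP-D3(BJ)/def2-SVP. The new ring's two forming links appear as C2-C1 with a bond order of 0.34 at the transition state and C3-C9 with a bond order of 0.34. Along the old diene chain we read C2-C8 with a bond order of 1.49, C8-C5 with a bond order of 1.34 and C5-C3 with a bond order of 1.49. The old alkene link carries C1-C9 with a bond order of 1.48. How far has the step come at the saddle point? On average the two forming bonds stand at 35% of their change in bond order. The blind forecast that the transition state would be central does not hold: the saddle point is early. At the transition state, C2-C1 and C3-C9 are about equally far along. Along the path C2-C1 and C3-C9 change together.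

That leaves the energies, and we need their convention: what follows is electronic energy at M06-2X/def2-TZVP on geometries from B3LYP-D3(BJ)/def2-SVP in the gas phase, with each barrier counted from the reactant at its lowest located minimum, wherever nothing else is named. Across the whole step, the calculation gives a reaction energy of -37.1 kcal/mol between the reactant and the product, each at its lowest located minimum, in electronic energy at M06-2X/def2-TZVP//B3LYP-D3(BJ)/def2-SVP in the gas phase. The climb to the saddle point comes out as a barrier of 25.9 kcal/mol above the reactant at its lowest located minimum, in electronic energy at M06-2X/def2-TZVP//B3LYP-D3(BJ)/def2-SVP in the gas phase. The blind forecast of 23.0 kcal/mol for the barrier in electronic energy above the reactant at its lowest located minimum at M06-2X/def2-TZVP//B3LYP-D3(BJ)/def2-SVP in the gas phase turned out 2.9 kcal/mol too low.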